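In `C[C:6]1=[CH:3][CH:8]=[CH:7]C1` a methyl group sits on C6, a reacting end of the diene unit C6, C3, C8, C7, and a ring methylene links C6 to C7. In `FC(F)C[CH:9]=[O:5]` the carbonyl carbon C9 bears a hydrogen and a methylene, and that methylene carries the difluoromethyl group. The two molecules combine as `C[C:6]1=[CH:3][CH:8]=[CH:7]C1.FC(F)C[CH:9]=[O:5]>>C[C@:6]12C[C@H:7]([CH:8]=[CH:3]1)[O:5][C@H:9]2CC(F)F`. As drawn, from left to right, this step is a hetero-Diels-Alder reaction of a diene with a heterodienophile. C6-C9 forms, C7-O5 forms, C3-C8 rises to a double bond, C6-C3 drops to a single bond, C8-C7 drops to a single bond and C9-O5 drops to a single bond.

From the structures one would expect a carbonyl to be a poorer partner than an alkene, because its strong pi bond would have to be given up and its overlap with the diene ends should be less favourable. The forecaster reasoned that the difluoromethyl group would lower the acceptor orbital of the carbonyl by a small amount. The methyl group on C6 should raise the donor orbital of the diene slightly. The forecaster concluded that these effects would leave the penalty of the carbonyl largely in place. The forecaster reasoned that the exchange of two pi bonds for two sigma bonds would be downhill. It judged that the bicyclic product and the quaternary centre at C6 would trim that gain.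

The setting, unless another is named: electronic energy, ωB97M-V/def2-TZVP//B3LYP-D3(BJ)/def2-SVP, the gas phase, with a barrier measured from the separated molecules. This step's numbers are for its exo transition state, which lies above the endo one. The calculation arrives at a 20.1 kcal/mol barrier at ωB97M-V/def2-TZVP//B3LYP-D3(BJ)/def2-SVP in the gas phase, in electronic energy, above the separated molecules. The blind forecast of 27.0 kcal/mol for the barrier in electronic energy above the separated molecules at ωB97M-V/def2-TZVP//B3LYP-D3(BJ)/def2-SVP in the gas phase was 6.9 kcal/mol too high.

Zero-point energy brings a 22.5 kcal/mol barrier at ωB97M-V/def2-TZVP//B3LYP-D3(BJ)/def2-SVP in the gas phase, in electronic energy with zero-point energy, above the separated molecules. Enthalpy gives a 21.6 kcal/mol barrier at ωB97M-V/def2-TZVP//B3LYP-D3(BJ)/def2-SVP in the gas phase, in enthalpy, above the separated molecules. The free energy of activation is the free energy of the transition state minus that of the starting point, at a stated temperature and standard state. The harmonic treatment gives a 36.2 kcal/mol barrier at ωB97M-V/def2-TZVP//B3LYP-D3(BJ)/def2-SVP in the gas phase, in free energy (harmonic, 1 atm), above the separated molecules. The treatment of the low modes brings a 36.6 kcal/mol barrier at ωB97M-V/def2-TZVP//B3LYP-D3(BJ)/def2-SVP in the gas phase, in free energy (low modes after Grimme, 1 atm), above the separated molecules. A change of standard state leads to a 34.3 kcal/mol barrier at ωB97M-V/def2-TZVP//B3LYP-D3(BJ)/def2-SVP in the gas phase, in free energy (harmonic, 1 M), above the separated molecules. Its counterpart for the low modes is a 34.7 kcal/mol barrier at ωB97M-V/def2-TZVP//B3LYP-D3(BJ)/def2-SVP in the gas phase, in free energy (low modes after Grimme, 1 M), above the separated molecules.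

From where is the barrier counted? The complex of the two partners offers a second zero. Counted from it, the calculation has a 25.3 kcal/mol barrier at ωB97M-V/def2-TZVP//B3LYP-D3(BJ)/def2-SVP in the gas phase, in electronic energy, above the complex of the two partners. The same zero carries a 29.5 kcal/mol barrier at ωB97M-V/def2-TZVP//B3LYP-D3(BJ)/def2-SVP in the gas phase, in free energy (harmonic, 1 M), above the complex of the two partners. Counted from the complex of the two partners the barrier in electronic energy at B3LYP-D3(BJ)/def2-SVP in the gas phase is 7.1 kcal/mol higher than counted from the separated molecules. One caution: in a basis of this size each partner borrows the other's basis functions once the two are close, which lowers the complex and the transition state by a few kcal/mol against the separated molecules (basis-set superposition).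

The step leads to a -13.9 kcal/mol reaction energy at ωB97M-V/def2-TZVP//B3LYP-D3(BJ)/def2-SVP in the gas phase, in electronic energy, between the separate, relaxed molecules of the two sides. The blind forecast of -14.0 kcal/mol for the reaction energy in electronic energy between the separate, relaxed molecules of the two sides at ωB97M-V/def2-TZVP//B3LYP-D3(BJ)/def2-SVP in the gas phase was 0.1 kcal/mol too low, which counts as a hit. The path has a -8.7 kcal/mol reaction energy at ωB97M-V/def2-TZVP//B3LYP-D3(BJ)/def2-SVP in the gas phase, in electronic energy, between the minima at the two ends of the path. The geometry level has a -3.9 kcal/mol reaction energy at B3LYP-D3(BJ)/def2-SVP in the gas phase, in electronic energy, between the minima at the two ends of the path.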